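Notes to self on the rearrangement of `[H]/N=C(/C)N(C)[C:7](=C)[N+:5]#[C-:4]` to `[H]/N=C(/C)N(C)[C:7](=C)[C:4]#[N:5]`.

Two bonds carry the whole event. C7-C4 forms and C7-N5 breaks. Everything else in the drawing stays as it is: the amidine part with its imine hydrogen, the methyl group on the amine nitrogen, and the terminal methylene on C7 all appear unchanged on both sides.

Reading the reactant: C7 is the vinylic carbon that holds the methylene end, the amine nitrogen and the isocyano group. That group is attached through N5, which carries the formal positive charge, and C4 is the terminal carbon with the formal negative charge. In the product the same two atoms are still triply bonded to each other, but now C4 is the atom attached to C7 and N5 is the free end, with no formal charges left. So the two-atom unit swaps its point of attachment on C7. While that happens, C7, C4 and N5 are the reacting atoms, and they make up a ring of three atoms at the transition state.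

Questions to keep in mind while walking the path. Where do C4 and N5 stand relative to C7 at the start of the stretch in which the bonds change? Where on that stretch does the transition state lie? How long are the two contacts to C7 there, and how high is the energy?

Conventions before any numbers. For the energies, the level is B3LYP-D3(BJ)/def2-SVP in the gas phase and the energies are given in electronic energy, unless something else is named; a barrier is counted from the minimum at the reactant end of the path. For the bonding measure, by bond order is meant the Wiberg bond order in the IAO basis.

Start at the reactant end and look at the two distances from C7. The calculation gives the following position: 3% into the stretch of the path in which the bonds change, the electronic energy at B3LYP-D3(BJ)/def2-SVP in the gas phase stands at 15.5 kcal/mol above the minimum at the reactant end of the path; C7-C4 is 2.33 Å long (bond order 0.04), C7-N5 is 1.44 Å long (0.93).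

Next thing to look at is the three-membered arrangement itself, where C7 is in contact with both ends of the migrating unit. As for the location of the saddle point, the transition state lies at 56% of the stretch of the path in which the bonds change. At that place, 56% into the stretch of the path in which the bonds change, the electronic energy at B3LYP-D3(BJ)/def2-SVP in the gas phase stands at 38.2 kcal/mol above the minimum at the reactant end of the path; C7-C4 is 1.74 Å long (bond order 0.55), C7-N5 is 1.77 Å long (0.45). On the character of this geometry, judged by how far the bond changes have come, the transition state is central.

How are the two changes spread over the stretch? The calculation finds that C7-N5 reaches half of its change at 51% of the stretch of the path in which the bonds change, and that C7-C4 reaches half of its change at 56% of that stretch. On the overall form of the profile, the path runs in one stage.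

Now the height of the climb, which is the number I will want to recall later. For the path's own geometry level the calculation gives a barrier of 38.2 kcal/mol in electronic energy above the minimum at the reactant end of the path at B3LYP-D3(BJ)/def2-SVP in the gas phase. Single points on the same geometries give a barrier of 32.4 kcal/mol in electronic energy above the minimum at the reactant end of the path at ωB97M-V/def2-TZVP//B3LYP-D3(BJ)/def2-SVP in the gas phase.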